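`FC(F)(F)c1cccc([CH2:1][OH:9])c1.C/[CH:4]=[N:6]/C>>FC(F)(F)c1cccc([CH:1]=[O:9])c1.C[CH2:4][NH:6]C`

`FC(F)[CH2:1][OH:9].C/[CH:4]=[N:6]/C>>FC(F)[CH:1]=[O:9].C[CH2:4][NH:6]C`

The two reactions shown share their class: either one, taken from left to right as drawn, is an uncatalysed transfer of two hydrogens from an alcohol to an imine.

One change separates the two drawings: the group on C1 is 3-(trifluoromethyl)phenyl in the 3-(trifluoromethyl)phenyl member and difluoromethyl in the difluoromethyl member. Both members share the atom labels and the bond changes. Left-hand side: an alcohol, where C1 carries O9 and H1 and O9 carries H9, plus the imine, with its double bond between C4 and N6. Right-hand side: an aldehyde, with C1 as its carbonyl carbon and O9 as its oxygen, plus a secondary amine, where C4 now carries the former H1 and N6 carries the former H9. Two bonds are new on the right: H1-C4 forms and H9-N6 forms. Two are gone: H1-C1 breaks and O9-H9 breaks. C1-O9 rises to a double bond, and C4-N6 drops to a single bond. Now the position of the changed group. On both sides it sits directly on C1, an atom whose bonds change, and it is bonded to neither C4 nor N6, which belong to the other molecule on each side. In the 3-(trifluoromethyl)phenyl member, the atom attached to C1 is a ring carbon, and the trifluoromethyl group stands on the ring, meta to that carbon. In the difluoromethyl member, the atom attached to C1 is the carbon bearing the two fluorines.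

The reaction energies compared come from the single level B3LYP-D3(BJ)/def2-SVP, for the gas phase; which member has the lower, that is the more negative, reaction energy is said only for differences above 1.0 kcal/mol; either member's reaction energy is a difference between the separate, relaxed molecules of the two sides: right-hand side less left-hand side; neither kind of energy has structures of its own: structures and harmonic frequencies are those of B3LYP-D3(BJ)/def2-SVP; the zero-point-corrected energy of a molecule is its electronic energy together with what its harmonic vibrations hold at absolute zero.

For the reaction energy in electronic energy the calculation returns -7.8 kcal/mol for the 3-(trifluoromethyl)phenyl member and 4.0 kcal/mol for the difluoromethyl member: the 3-(trifluoromethyl)phenyl member is lower in reaction energy by 11.8 kcal/mol.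

In the zero-point-corrected energy the reaction energy of the 3-(trifluoromethyl)phenyl member is -7.1 kcal/mol and that of the difluoromethyl member 4.1 kcal/mol; the two differ by 11.2 kcal/mol, with the 3-(trifluoromethyl)phenyl member the lower.

On paper, the difluoromethyl member's reaction forwards and the 3-(trifluoromethyl)phenyl member's backwards add up to an exchange, whose energy is the difluoromethyl member's reaction energy less the 3-(trifluoromethyl)phenyl member's.

On going from electronic energy to the zero-point-corrected energy the reaction energy of the 3-(trifluoromethyl)phenyl member shifts by +0.7 kcal/mol, the one of the difluoromethyl member by +0.1 kcal/mol; the difference reads +11.8 kcal/mol in electronic energy and +11.2 kcal/mol in the zero-point-corrected energy and so changes by 0.6 kcal/mol.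

For this class the count runs over 133 pairs, which draw on 123 reactions: by size, reaction energies shift by 0.3 kcal/mol in the median and differences change by 0.2 kcal/mol; eight in ten differences change by no more than 0.3 kcal/mol; of 91 pairs with a lower member in electronic energy, that member is still the lower in the zero-point-corrected energy in 90, the other one in none, and the call is too close in 1; that count includes this pair.

For one more pair from the class, the difference in electronic energy serves as the estimate in the zero-point-corrected energy, to within 0.3 kcal/mol eight times out of ten; the lower member stays the lower in 90 of 91 pairs that can be ranked; single reaction energies are shifted more, but less than twice as much: 0.3 kcal/mol against 0.2 kcal/mol in the median; whether the harmonic treatment is right in itself, these counts do not say.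

In this pair the difference changes by 0.6 kcal/mol, outside the rule's 0.3 kcal/mol; in electronic energy as in the zero-point-corrected energy, the lower reaction energy belongs to the 3-(trifluoromethyl)phenyl member.

How often such an estimate holds was counted on some computed cases of the class; for further cases it may hold less often.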